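On the reacting atoms of `CCC[S:9][O:2][CH2:3][C:1]#[C:8]C(=O)OC>>CCC[S@@:9](=[O:2])[C:8](C(=O)OC)=[C:1]=[CH2:3]` sit a propyl group at S9, a methyl ester group at C8 and two hydrogens at C3, while C1 carries no substituent beyond its chain neighbours. The step drawn here, read from left to right, is a [2,3]-sigmatropic rearrangement of a propargylic sulfenate to an allenyl sulfoxide. The molecule on the left, `CCC[S:9][O:2][CH2:3][C:1]#[C:8]C(=O)OC`, is an open chain in which divalent S9 is singly bonded to O2. O2 is joined to the methylene carbon C3, and C3 to C1 of the alkyne, whose other carbon is C8. The molecule on the right, `[CH2:3]=[C:1]=[C:8](C(=O)OC)[S@:9](=[O:2])CCC`, has S9 bonded to the propyl group, to C8 and, by a double bond, to O2, and the drawing specifies the configuration at this sulfur. C8, C1 and C3 make up the allene there, with C3 as its methylene end and C8 as the end that holds the ester. The new bond is C8-S9, formed between the sulfur and the ester-bearing alkyne carbon, and C3-O2 breaks. O2-S9 rises to a double bond, C1-C3 rises to a double bond, and C8-C1, triple on the left, is drawn double on the right. S9, O2, C3, C1 and C8 form a ring of five atoms at the transition state. The comparison is of electronic energies in the gas phase; by reaction energy is meant the difference between the reactant and the product, each at its lowest located minimum; the geometries come from B3LYP-D3(BJ)/def2-SVP and stay the same at both levels. At B3LYP-D3(BJ)/def2-SVP this step's reaction energy is 2.2 kcal/mol; at ωB97M-V/def2-TZVP it is -7.2 kcal/mol: the reaction energy shifts by -9.4 kcal/mol; the reaction energy's sign turns between the two levels. Within the class, over 89 counted steps, the same change of level shifts the reaction energy by -7.8 kcal/mol in the median, by -9.2 kcal/mol to -6.7 kcal/mol in eight of ten; among those counted, this step lies under that span. With a further step of this class in hand, its reaction energy at B3LYP-D3(BJ)/def2-SVP less 7.8 kcal/mol stands for the one at ωB97M-V/def2-TZVP; 1.4 kcal/mol is the margin, as far as that span reaches from the median; the margin is on the shift between the two levels alone, not on how accurate either level is. On this step: 2.2 kcal/mol less 7.8 kcal/mol gives -5.6 kcal/mol, where ωB97M-V/def2-TZVP gives -7.2 kcal/mol, a gap of 1.6 kcal/mol, outside the margin.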